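The question is which bonds change between the labelled atoms in `C[C:7](=O)[O:5]/[CH:2]=[CH:6]\[CH:3]=[N:4]\c1cccc(Cl)c1>>C[C:7](=O)[N:4](c1cccc(Cl)c1)/[CH:3]=[CH:6]\[CH:2]=[O:5]`, and what each reacting atom bears once the step is over. Neither molecule has a formal charge. In the reactant, O5 bears the acetyl group through C7, and C7 carries a methyl group and a carbonyl oxygen besides. O5 is also bonded to C2, a carbon with one hydrogen, and this end of the molecule is an enol ester. At the other end of the chain O5, C2, C6, C3, N4 stands the imine nitrogen N4: it is doubly bonded to C3 and singly bonded to a phenyl ring with a chlorine in the meta position. C3 and C6 each bear one hydrogen. C2 and C6 are joined by a double bond, with O5 and C3 cis across it. The step drawn here, read from left to right, is a 1,5-shift of an acyl group from oxygen to nitrogen. N4-C7 forms and O5-C7 breaks, so C7 passes from O5 to N4 with its methyl group and carbonyl oxygen still on it. Along the chain, the drawn double and single bonds trade places. C3-C6 rises to a double bond, and C2-O5 rises to a double bond. N4-C3 drops to a single bond, and C6-C2 drops to a single bond. No bond to the methyl group, the phenyl ring or the chlorine changes. In the product, N4 is the nitrogen of a tertiary amide and bears the acetyl group, the chlorophenyl ring and C3. O5 is now the aldehyde oxygen on C2, and the new double bond C3-C6 has N4 and C2 cis across it. Gas phase, electronic energies, barriers from the reactant at its lowest located minimum; the geometries come from B3LYP-D3(BJ)/def2-SVP. The barrier of this step: 18.0 kcal/mol at M06-2X/def2-TZVP; 16.2 kcal/mol at ωB97M-V/def2-TZVP; the move, -1.8 kcal/mol. Among the 96 steps of its class computed alike the median move is -0.8 kcal/mol; between -1.8 kcal/mol and -0.5 kcal/mol lie eight of ten: this step lies at the lower edge of that span. For a next step of this class computed alike: add the class's median to the barrier at M06-2X/def2-TZVP and allow for 1.0 kcal/mol: in eight of ten or more of these steps the sum lay that near the barrier at ωB97M-V/def2-TZVP. For this step the sum is 17.2 kcal/mol and the barrier at ωB97M-V/def2-TZVP 16.2 kcal/mol: 1.0 kcal/mol apart, within the allowance; with nothing added the two barriers lie 1.8 kcal/mol apart; this step is one of the 96 steps counted.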